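`Clc1ccccc1[C:8]1=[CH:4][C:5](=[O:7])[C:3](=[O:2])[O:1]1>>Clc1ccccc1[C:8]([CH:4]=[C:5]=[O:7])=[O:1].[C-:3]#[O+:2]`

`FC(F)[C:8]1=[CH:4][C:5](=[O:7])[C:3](=[O:2])[O:1]1>>FC(F)[C:8]([CH:4]=[C:5]=[O:7])=[O:1].[C-:3]#[O+:2]`

The two reactions shown share their class: either one, taken from left to right as drawn, is a loss of carbon monoxide from a furan-2,3-dione to an alpha-oxoketene.

What stays the same in the 2-chlorophenyl member and the difluoromethyl member is the reacting core and every bond change within it. On the left-hand side of each stands one molecule, a five-membered ring of O1, C3, C5, C4 and C8, with the carbonyl oxygen O2 on C3, the carbonyl oxygen O7 on C5, and a double bond between C4 and C8. On the right-hand side stand two molecules: carbon monoxide, made of C3 and O2, and an open chain running O1, C8, C4, C5, O7. Two bonds break, O1-C3 and C3-C5. No pair of atoms is bonded on the right-hand side that is unbonded on the left-hand side. O1-C8 rises to a double bond, and so does C5-C4, while C4-C8 drops to a single bond. C3-O2 is drawn double on the left-hand side and triple on the right-hand side. The one group that is changed stands on C8: 2-chlorophenyl in the one member, difluoromethyl in the other. On each side it is bonded directly to C8, an atom whose bonds to O1 and C4 change, a ring atom on the left-hand side and the carbonyl carbon of the chain on the right-hand side.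

Structures are not part of the comparison: reactants and products are the gas-phase ones in both media; two reaction energies within 1.0 kcal/mol of each other are too close to call; otherwise the more negative one is named as the lower; only the medium changes; the reaction energies stay electronic and at B3LYP-D3(BJ)/def2-SVP; a reaction energy is, for both members, the difference between the separate, relaxed molecules of the two sides, left-hand side subtracted from right-hand side.

In the gas phase the 2-chlorophenyl member shows a reaction energy of 22.6 kcal/mol, the difluoromethyl member one of 16.5 kcal/mol; the difluoromethyl member's reaction energy is the lower of the two, by 6.1 kcal/mol.

For the reaction energy in a conductor-like polarizable continuum model of toluene the calculation returns 23.5 kcal/mol for the 2-chlorophenyl member and 17.3 kcal/mol for the difluoromethyl member; the difference comes to 6.2 kcal/mol, and the lower value belongs to the difluoromethyl member.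

The difluoromethyl member's reaction energy less the 2-chlorophenyl member's equals the energy of an exchange on paper, in which the difluoromethyl member's reaction runs forwards and the 2-chlorophenyl member's backwards.

Putting the conductor-like model of toluene in place of the gas phase shifts the 2-chlorophenyl member's reaction energy by +0.9 kcal/mol and the difluoromethyl member's by +0.8 kcal/mol; with its sign, the difference is -6.1 kcal/mol before and -6.2 kcal/mol after the change, 0.1 kcal/mol apart.

From 235 reactions of this class 341 pairs were formed and counted: the median shift of a reaction energy is 0.9 kcal/mol in size, the median change of a difference 0.2 kcal/mol; eight in ten differences change by 0.5 kcal/mol or less; a lower member is named in the gas phase in 196 pairs; in the conductor-like model of toluene that member stays lower in 190, gives way in none, and the call is too close in 6; that count includes this pair.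

For a pair of the class that was not counted, no correction is applied: the difference in the gas phase is taken over in the conductor-like model of toluene, and eight times out of ten that misses by 0.5 kcal/mol or less; of the 196 ranked pairs the ranking survives in 190; single reaction energies are shifted at least twice as much, 0.9 kcal/mol against 0.2 kcal/mol in the median; the counts compare one setting with the other and give no verdict on the continuum model.

For this pair the rule is off by 0.1 kcal/mol, a miss within the 0.5 kcal/mol that covers eight pairs in ten; and the difluoromethyl member keeps the lower reaction energy from the gas phase to the conductor-like model of toluene.

How often such an estimate holds was counted on some computed cases of the class; for further cases it may hold less often.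

B3LYP-D3(BJ)/def2-SVP puts the gas-phase reaction energies too high: on the same geometries ωB97M-V/def2-TZVP gives +14.0 kcal/mol for the 2-chlorophenyl member and +9.9 kcal/mol for the difluoromethyl member.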